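`CC(=O)C1(C)CC[C:4](=[O+:6][O-:2])CC1`

Start at the reacting end: ring carbon C4 carries a chain of two oxygens, inner O6 and terminal O2, and a methyl group and an acetyl group share the ring carbon across from it: `CC(=O)C1(C)CC[C:4](=[O+:6][O-:2])CC1>>CC(=O)C1(C)CC[C:4]2(CC1)[O:6][O:2]2`. As drawn, from left to right, this step is a closure of a carbonyl oxide to a dioxirane. The left side is one molecule, neutral overall, with two formal charges in it: plus on O6, minus on O2. C4 has no hydrogen on it and is double-bonded to O6, and O6 is singly bonded to O2. The carbocycle on that side is six-membered. The right side is also one molecule, with no formal charges in it, and it holds a second ring: a three-membered ring of one carbon and two oxygens. Its carbon is C4, the spiro centre shared by both rings. C4-O2 forms, and it is the one new bond of the step; it ties the terminal oxygen onto the carbon carrying the chain. C4-O6 drops to a single bond. O2 has one bonded neighbour on the left and two on the right, C4 three and four. Nothing breaks outright on the drawing. The class is one in which one molecule becomes another; the two reaction energies told here are taken between the reactant and the product, each at its lowest located minimum, as the product side's energy less the reactant side's; energies, geometries and harmonic frequencies alike come from B3LYP-D3(BJ)/def2-SVP, gas phase. This step's reaction energy is -21.1 kcal/mol in electronic energy and -20.2 kcal/mol with zero-point energy: a correction of +0.9 kcal/mol. Zero-point energy is what vibrations hold even at absolute zero, and the correction is its change from the reactant side to the product side; the number of molecules stays the same, so no free motion is traded for vibration: the correction comes from vibrations that have grown stiffer or softer. For the 17,607 computed steps of whatever class in which one molecule becomes another, the largest with 26 non-hydrogen atoms, the corrections have their median at 0.0 kcal/mol; -0.9 kcal/mol to +1.9 kcal/mol holds four in five; a step of an unknown class can go by the rule by the count of molecules: its electronic reaction energy alone, with a margin of 1.9 kcal/mol. In this class by itself 32 steps are counted: a median correction of +0.6 kcal/mol, with four in five from +0.3 kcal/mol to +0.8 kcal/mol; the step told here stands over that range. Knowing the class sharpens the estimate: add 0.6 kcal/mol to the electronic reaction energy of a further step to reach the one with zero-point energy, margin 0.3 kcal/mol, and at least four in five of the counted corrections lie that near the median; such a margin covers the correction alone and says nothing of how accurate either reaction energy is. Here the rule by the count of molecules leaves -21.1 kcal/mol as it stands, and the calculation gives -20.2 kcal/mol: a gap of 0.9 kcal/mol, inside that rule's margin of 1.9 kcal/mol. With the class's median instead, -21.1 kcal/mol plus 0.6 kcal/mol makes -20.5 kcal/mol, 0.3 kcal/mol away from the computed -20.2 kcal/mol, inside the class's margin of 0.3 kcal/mol; on this step the class's rule is the closer of the two; a step beyond the end of the class's range that lies nearer the median can still lie inside the class's margin, which is that range's longer side.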